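`C/[N:6]=[N+:8](\C)[N-:1]C(=O)C(F)(F)F.C1CC1[CH:2]=[CH2:9]`

Two bonds have to be made, N6-C2 and N1-C9, in `C/[N:6]=[N+:8](\C)[N-:1]C(=O)C(F)(F)F.C1CC1[CH:2]=[CH2:9]>>C[N:6]1[N:8](C)[N:1](C(=O)C(F)(F)F)[CH2:9][C@@H:2]1C1CC1`. As drawn, from left to right, this step is a 1,3-dipolar cycloaddition of an azimine to an alkene. Of the bonds already present, N6-N8 drops to a single bond and C2-C9 drops to a single bond. The two atoms of each stay joined, and no bond is severed. The azimine is a chain of three nitrogens, N6, N8 and N1. N6 carries a methyl group and is double-bonded to N8. N8, the central atom, carries a second methyl group and the formal positive charge. N1 carries the formal negative charge and a trifluoroacetyl group, joined through its carbonyl carbon. N8-N1 is drawn as a single bond in the azimine and in the product. The alkene has two carbons in its double bond: C2 carries a hydrogen and a cyclopropyl group, a ring of three carbons, and C9 is a methylene end with two hydrogens. The two ends of the nitrogen chain each meet one alkene carbon: N6 meets the carbon with the cyclopropyl group, and N1 meets the methylene end. At the saddle point the reacting atoms form a ring of five atoms, and the transition state is exo. New in the product is a saturated five-membered ring with three adjacent nitrogens and two adjacent carbons. It carries no formal charge; N1 now bears C9 beside its trifluoroacetyl group, N6 bears C2 beside its methyl group, and C2 is a stereocentre that keeps its cyclopropyl group. Both barriers are electronic energies in the gas phase, counted from the separated molecules, on geometries from B3LYP-D3(BJ)/def2-SVP. The barrier of this step: 13.6 kcal/mol at B3LYP/def2-SVP; 2.4 kcal/mol at B3LYP-D3(BJ)/def2-SVP; the move, -11.2 kcal/mol. The 162 steps of its class computed alike show -10.3 kcal/mol in the median for that change, eight of ten between -11.6 kcal/mol and -8.5 kcal/mol: this step lies inside that span. In eight of ten or more of these steps the class's median, added to the barrier at B3LYP/def2-SVP, gave the barrier at B3LYP-D3(BJ)/def2-SVP to within 1.8 kcal/mol: on a next step of the class computed alike allow for that much. This step's own sum, 3.3 kcal/mol, misses its barrier at B3LYP-D3(BJ)/def2-SVP by 0.9 kcal/mol: within the allowance; taken as it is, the barrier at B3LYP/def2-SVP misses that at B3LYP-D3(BJ)/def2-SVP by 11.2 kcal/mol; this step is itself among the 162 steps counted. On the same geometries the more reliable ωB97M-V/def2-TZVP gives this step a barrier of 10.1 kcal/mol.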